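What is certain before any number arrives? The drawing: `CC(C)/[CH:2]=[S+:4]/[O-:1].c1cc([CH:5]=[CH2:3])cs1>>CC(C)[C@@H:2]1[S:4][O:1][C@@H:5](c2ccsc2)[CH2:3]1`. C2 carries an isopropyl group and a double bond to S4, and S4 carries O1. S4 bears the formal positive charge and O1 the formal negative one. On the other partner, C5 carries a thienyl group and C3 is a methylene end. As drawn, from left to right, this step is a 1,3-dipolar cycloaddition of a sulfine (a thiocarbonyl oxide) to an alkene. C2-C3 and O1-C5 are the two bonds that must form, so the product ring holds five atoms: C2, S4, O1, C5 and C3.

How hard should that be? The forecaster judged the sulfine to be only a modest dipole and the vinyl group an ordinary dipolarophile. It reasoned that the thienyl ring would partly lose conjugation as C5 rehybridized. The forecaster expected that ring to stabilise developing positive charge at C5. It concluded that the barrier would lie above those of the most reactive dipoles and below those of poorly polarised partners.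

And how much energy should the step release? The forecaster reasoned that two sigma bonds would replace two pi bonds in a five-membered ring. It thought that the sulfur-oxygen single bond would be weak and that the sulfine would give up a stabilising charge separation. It concluded that the step would be exothermic with these two costs set against the gain.

A barrier means nothing until its terms are fixed. The level is ωB97M-V/def2-TZVP//B3LYP-D3(BJ)/def2-SVP in the gas phase and the energies are given in electronic energy, unless something else is named; a barrier is counted from the separated molecules. How high, then, is the saddle point? The calculation arrives at a barrier in electronic energy above the separated molecules at ωB97M-V/def2-TZVP//B3LYP-D3(BJ)/def2-SVP in the gas phase that comes to 18.2 kcal/mol. The blind forecast of 19.0 kcal/mol for the barrier in electronic energy above the separated molecules at ωB97M-V/def2-TZVP//B3LYP-D3(BJ)/def2-SVP in the gas phase was 0.8 kcal/mol too high, which counts as a hit.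

Is that count beyond question? The two partners also meet in a complex at the reactant end of the path, and that minimum is a starting point of its own. Counted from it, the saddle point stands at a barrier in electronic energy above the complex of the two partners at ωB97M-V/def2-TZVP//B3LYP-D3(BJ)/def2-SVP in the gas phase that comes to 24.4 kcal/mol. How far apart do the two zeros lie? Counted from the complex of the two partners the barrier in electronic energy at B3LYP-D3(BJ)/def2-SVP in the gas phase is 9.9 kcal/mol higher than counted from the separated molecules. Keep basis-set superposition in mind: with a double-zeta basis, partners that sit close use each other's basis functions, so the complex and the saddle point both come out a few kcal/mol too low relative to the separated molecules.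

What remains to be tested is the method, with the geometries left untouched. Side by side, the barrier in electronic energy above the separated molecules in the gas phase, always with the saddle point and the minima on both sides as optimised at B3LYP-D3(BJ)/def2-SVP, comes to 6.8 kcal/mol at B3LYP-D3(BJ)/def2-SVP, 14.3 kcal/mol at B3LYP-D3(BJ)/def2-TZVP, 12.2 kcal/mol at ωB97X-D/def2-SVP and 18.2 kcal/mol at ωB97M-V/def2-TZVP. Each change can be taken alone. For the basis set, going from B3LYP-D3(BJ)/def2-SVP to B3LYP-D3(BJ)/def2-TZVP//B3LYP-D3(BJ)/def2-SVP, in electronic energy in the gas phase, raises the barrier, counted from the separated molecules, by 7.5 kcal/mol. For the functional, going from B3LYP-D3(BJ)/def2-SVP to ωB97X-D/def2-SVP//B3LYP-D3(BJ)/def2-SVP, in electronic energy in the gas phase, raises the barrier, counted from the separated molecules, by 5.4 kcal/mol.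

Where does the step lead? The step ends on a -27.6 kcal/mol reaction energy in electronic energy between the minima at the two ends of the path at ωB97M-V/def2-TZVP//B3LYP-D3(BJ)/def2-SVP in the gas phase. The path also has a -32.0 kcal/mol reaction energy in electronic energy between the minima at the two ends of the path at B3LYP-D3(BJ)/def2-SVP in the gas phase. The calculation adds a -35.3 kcal/mol reaction energy in electronic energy between the separate, relaxed molecules of the two sides at ωB97M-V/def2-TZVP//B3LYP-D3(BJ)/def2-SVP in the gas phase. The blind forecast of -27.0 kcal/mol for the reaction energy in electronic energy between the separate, relaxed molecules of the two sides at ωB97M-V/def2-TZVP//B3LYP-D3(BJ)/def2-SVP in the gas phase was 8.3 kcal/mol too high.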